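Student: How high is the barrier for splitting dihydrogen out of `O=CCCCO`, and what does the saddle point look like?

Tutor: Let us begin where a forecaster began who had only the drawn structures. The forecaster pictured a single unimolecular elimination through a small ring of reacting atoms. In the labelled reaction, `O=CCC[CH2:6][OH:7]>>[H][H].O=CCC[CH:6]=[O:7]`, the hydroxyl hydrogen H7 and the hydrogen H6 on C6 leave as a pair. C6-H6 breaks, O7-H7 breaks, H7-H6 forms, and O7-C6 rises to a double bond. The other aldehyde group sits at the opposite end of the chain, with two methylene carbons between it and C6.

The forecaster reasoned that the two bonds to hydrogen are strong and that no intermediate could divide the work. It reasoned that the new bond between the hydrogens would repay the cost only when it was close to complete. The distant aldehyde group was thought to matter hardly at all for the barrier. The alkyl chain on C6 was expected to ease the step slightly. The forecaster concluded that the barrier should rank among the hardest of thermal unimolecular steps. The forecaster expected a late transition state, since the payback from the new bond would come only near the end. The two hydrogens should then stand close to their final separation, and the bond from oxygen to hydrogen should be stretched substantially.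

Now to the calculation, geometry first. At the saddle point the reacting atoms C6, H6, H7 and O7 form a ring of four atoms, and the path runs in one stage. The new bond is the natural place to start. The optimised structure has an H7-H6 distance of 1.01 Å at the transition state, on the way to an H7-H6 distance of 0.76 Å at the product end of the path. The blind forecast of 0.95 Å for H7-H6 at the transition state came out 0.06 Å too short, which counts as a hit.

Next comes the hydroxyl bond. It starts from an O7-H7 distance of 0.97 Å at the reactant end of the path and the saddle point shows an O7-H7 distance of 1.38 Å at the transition state. For this length, the forecast of 1.25 Å for O7-H7 came out 0.13 Å too short, which counts as a hit.

The third bond, for completeness, goes from a C6-H6 distance of 1.11 Å at the reactant end of the path to a C6-H6 distance of 1.49 Å at the transition state. The motion across the saddle belongs to a single imaginary frequency of 2168i cm-1.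

How far along is the saddle point? That question needs a convention: by bond order is meant the Wiberg bond order in the IAO basis, by charge the IAO charge, at B3LYP-D3(BJ)/def2-SVP. Bond by bond, H7-H6 has made 27% of its change in bond order at the transition state, while C6-H6 has made 60% of its change in bond order. For the hydroxyl bond, O7-H7 has made 80% of its change in bond order. Over the whole set, the three forming and breaking bonds have made 56% of their change in bond order on average. On the position of the saddle point along the path, the blind forecast that the transition state would be late does not hold: the saddle point is central.

That leaves your first question, the height. A word on bookkeeping: energies are given in electronic energy at ωB97M-V/def2-TZVP//B3LYP-D3(BJ)/def2-SVP in the gas phase, unless something else is named, and a barrier is counted from the minimum at the reactant end of the path. Across the whole step, the two ends of the path are separated by a reaction energy in electronic energy between the minima at the two ends of the path at ωB97M-V/def2-TZVP//B3LYP-D3(BJ)/def2-SVP in the gas phase that comes to 21.8 kcal/mol. The climb itself comes out as a 90.5 kcal/mol barrier in electronic energy above the minimum at the reactant end of the path at ωB97M-V/def2-TZVP//B3LYP-D3(BJ)/def2-SVP in the gas phase. Against that number, the blind forecast of 86.0 kcal/mol for the barrier in electronic energy above the minimum at the reactant end of the path at ωB97M-V/def2-TZVP//B3LYP-D3(BJ)/def2-SVP in the gas phase came out 4.5 kcal/mol too low.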